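Take the drawing in front of you and read it with me: `N#Cc1ccc(C[CH:1]=[O+:6][BH3-:4])cc1>>N#Cc1ccc(C[CH2:1][O:6][BH2:4])cc1`. Start at C1. It carries one hydrogen, a double bond to O6, and a methylene group that links it to a benzene ring, and that ring has a cyano group in the para position. Now go to O6, which bears a formal positive charge and is joined to B4. B4 bears a formal negative charge and three hydrogens, and H4 is the one of those three that moves. As drawn, from left to right, this step is a hydride shift from boron to carbon in the Lewis adduct of a borane and a carbonyl compound.

Compare the two sides. On the right, the former H4 sits on C1, so H4-C1 forms and B4-H4 breaks. C1 and B4 are both joined to O6, so the hydrogen goes from one end of that chain of three heavy atoms to the other. C1-O6 drops to a single bond. B4 is left with two hydrogens, C1 now has two, and the formal charges on O6 and B4 are gone. The ring, the methylene group and the cyano group are drawn alike on both sides.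

Now for what is open, and for that you need to know how the numbers are counted. From here on, unless something else is named, an energy here is an electronic energy at B3LYP-D3(BJ)/def2-SVP in the gas phase, and a barrier is counted from the minimum at the reactant end of the path. In the same way, by bond order is meant the Wiberg bond order in the IAO basis, by charge the IAO charge.

Where does the transition state lie? The transition state lies at 0% of the stretch of the path in which the bonds change. Judged by how far the bond changes have come at the transition state, 5% on average (under 40% early, over 60% late), the transition state is early; the per cent of the stretch says where it lies on the way, which is another measure. How high is it? The climb comes out as a barrier in electronic energy above the minimum at the reactant end of the path at B3LYP-D3(BJ)/def2-SVP in the gas phase that comes to 15.0 kcal/mol. Right beside it stands a barrier in electronic energy above the minimum at the reactant end of the path at ωB97M-V/def2-TZVP//B3LYP-D3(BJ)/def2-SVP in the gas phase that comes to 13.2 kcal/mol.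

The path runs in one stage. Now walk along it, and keep your eyes on H4 and on the two atoms C1 and B4. 2% into the stretch of the path in which the bonds change, the electronic energy at B3LYP-D3(BJ)/def2-SVP in the gas phase stands at 15.0 kcal/mol above the minimum at the reactant end of the path; H4-C1 is 2.11 Å long (bond order 0.06), B4-H4 is 1.24 Å long (0.88). And how long are H4-C1 and B4-H4 further on? 74% into that stretch the energy stands at -12.6 kcal/mol; H4-C1 is 1.14 Å long (bond order 0.79), B4-H4 is 1.75 Å long (0.11). The point at 74% of that stretch is not the path's end: its energy stands 26.9 kcal/mol above the minimum at the product end of the path. The step comes out with a reaction energy of -39.5 kcal/mol in electronic energy between the minima at the two ends of the path at B3LYP-D3(BJ)/def2-SVP in the gas phase.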